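Notes to self on a fragmentation, starting from the drawing. The reactant is `[H]/[N:7]=[NH+:6]/[N-:1][CH2:9][C:8](N)=O`. A chain of three nitrogens, N7, N6 and N1, is tied through N1 to the methylene carbon C9, and C9 carries the primary amide group through its carbonyl carbon C8. N6 is drawn with a formal positive charge and holds the hydrogen H6. N1 next to it is drawn with a formal negative charge. N7 is the end of the chain, double bonded to N6 as drawn, and has a hydrogen of its own that stays where it is.

The products are `[H]/[N:7]=[N:6]/[N:1]=[CH2:9]` and `N[CH:8]=O`. Reading one side against the other gives the bookkeeping. H6-N6 breaks. C8-H6 forms. C8-C9 breaks, which is what splits the molecule into two pieces. C9-N1 rises to a double bond, so the methylene group ends up as the terminus of the nitrogen chain. The amide carbon C8 leaves with H6 in place of its old carbon neighbour, and the formal charges on N6 and N1 are gone in the drawn product.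

Questions to carry along the path. Where do H6, C8 and C9 stand at the start of the stretch in which the bonds change? Where on that stretch is the transition state, and what do the three bonds look like there? Do the three changes go side by side? How high is the barrier?

Two conventions, so that I can read these notes again: bond orders are Wiberg bond orders in the IAO basis, and barriers are counted from the minimum at the reactant end of the path; unless something else is named they are given in electronic energy, in the gas phase, at B3LYP-D3(BJ)/def2-SVP.

Start with the gap between H6 and C8, and with the bond holding C8 to C9. In the calculation, at 1% of the stretch of the path in which the bonds change the electronic energy at B3LYP-D3(BJ)/def2-SVP in the gas phase is 18.5 kcal/mol above the minimum at the reactant end of the path, with C8-H6 at 1.99 Å (bond order 0.04), H6-N6 at 1.05 Å (0.81), C8-C9 at 1.72 Å (0.84).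

Next thing to look at is the top of the profile, and again the position of H6 between its old partner N6 and its new partner C8. As for the location, the transition state lies at 38% of the stretch of the path in which the bonds change. There, at 38% of the stretch of the path in which the bonds change the electronic energy at B3LYP-D3(BJ)/def2-SVP in the gas phase is 50.3 kcal/mol above the minimum at the reactant end of the path, with C8-H6 at 1.37 Å (bond order 0.45), H6-N6 at 1.37 Å (0.40), C8-C9 at 2.04 Å (0.42).

On the matter of sequence among the three bonds, C8-H6, H6-N6 and C8-C9 are about equally far along at the transition state. About the character of the saddle point, judged by how far the bond changes have come, the transition state is central. For the overall profile, the path runs in one stage.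

That leaves the height. The geometry level yields a barrier of 50.3 kcal/mol in electronic energy above the minimum at the reactant end of the path at B3LYP-D3(BJ)/def2-SVP in the gas phase. Single points on the same geometries yield a barrier of 57.0 kcal/mol in electronic energy above the minimum at the reactant end of the path at ωB97M-V/def2-TZVP//B3LYP-D3(BJ)/def2-SVP in the gas phase.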